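Hydroxymethyl member: `CC/[CH:5]=[N+:3](/C)[CH2-:9].OC[C:7]#[CH:1]>>CC[C@@H:5]1[N:3](C)[CH2:9][C:7](CO)=[CH:1]1`. Methoxy member: `CC/[CH:5]=[N+:3](/C)[CH2-:9].CO[C:7]#[CH:1]>>CC[C@@H:5]1[N:3](C)[CH2:9][C:7](OC)=[CH:1]1`. One class holds both reactions shown: taken from left to right as drawn, either one is a 1,3-dipolar cycloaddition of an azomethine ylide to an alkyne.

In the hydroxymethyl member and the methoxy member alike, the left-hand side holds the same azomethine ylide: N3 carries a positive formal charge and a double bond to C5, and C9 is a methylene end with a negative formal charge. Its partner on that side is an alkyne with the triple bond C1-C7 and a hydrogen on C1. The right-hand side of each member is one neutral molecule with a five-membered ring of C5, N3, C9, C7 and C1. The bonds C5-C1 and C9-C7 are new. C5-N3 drops to a single bond, and C1-C7, a triple bond on the left-hand side, is a double bond on the right-hand side. The formal charges on N3 and C9 are gone, and C5 is a stereocentre. The one group changed is the substituent on C7. The hydroxymethyl member has a hydroxymethyl group there, joined to C7 through its carbon, with the oxygen one atom away from C7. The methoxy member has a methoxy group, with its oxygen bonded directly to C7. On each side the group stands on C7, an atom whose bonds change: on the left-hand side at one end of the triple bond, on the right-hand side on the ring, with C1 and C9 as neighbours of C7.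

Right-hand side less left-hand side, taken between the separate, relaxed molecules of the two sides: that is either member's reaction energy; what is compared throughout is the electronic reaction energy in the gas phase; lower means more negative or less positive, and a lower member is named only where the two differ by more than 1.0 kcal/mol; structures are not part of the comparison: reactants and products are those optimised at B3LYP-D3(BJ)/def2-SVP for both levels. The hydroxymethyl member has a reaction energy of -87.3 kcal/mol at B3LYP-D3(BJ)/def2-SVP, the methoxy member one of -94.4 kcal/mol; the two differ by 7.1 kcal/mol, with the methoxy member the lower. At B3LYP-D3(BJ)/def2-TZVP the hydroxymethyl member shows a reaction energy of -78.4 kcal/mol, the methoxy member one of -86.7 kcal/mol; the two differ by 8.3 kcal/mol, with the methoxy member the lower. The difference, the methoxy member's reaction energy less the hydroxymethyl member's, is itself a reaction energy: that of a formal exchange, the methoxy member's reaction run forwards and the hydroxymethyl member's run backwards. As the level changes, the hydroxymethyl member's reaction energy shifts by +8.9 kcal/mol, the methoxy member's by +7.7 kcal/mol; the difference reads -7.1 kcal/mol at B3LYP-D3(BJ)/def2-SVP and -8.3 kcal/mol at B3LYP-D3(BJ)/def2-TZVP and so changes by 1.2 kcal/mol. For this class the count runs over 545 pairs, which draw on 374 reactions: the median sizes are 7.3 kcal/mol for the shift of a reaction energy and 0.5 kcal/mol for the change of a difference; in eight pairs out of ten the change stays at 0.9 kcal/mol or less; 468 pairs can be ranked at B3LYP-D3(BJ)/def2-SVP, and at B3LYP-D3(BJ)/def2-TZVP the ranking is unchanged in 448, reversed in none and lost, as too close, in 20; this pair is part of that count. If a further pair from the class is to be judged, the difference at B3LYP-D3(BJ)/def2-SVP is kept as the estimate at B3LYP-D3(BJ)/def2-TZVP, with 0.9 kcal/mol either way covering eight cases out of ten; the lower member stays the lower in 448 of 468 pairs that can be ranked; single reaction energies are shifted at least twice as much, 7.3 kcal/mol against 0.5 kcal/mol in the median; the counts compare one setting with the other and give no verdict on either level. This pair: a change of 1.2 kcal/mol in the difference, outside the 0.9 kcal/mol that covers eight pairs in ten; the ranking is the same both times: the methoxy member lies lower at B3LYP-D3(BJ)/def2-SVP and at B3LYP-D3(BJ)/def2-TZVP.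

How often such an estimate holds was counted on some computed cases of the class; for further cases it may hold less often.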